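What is the barrier of the step below, and how long are its two changing carbon bonds at the saddle point?

The forecaster could see the structures, the bonds that change, the level, the medium and what was asked; it could see no number of the calculation. The reaction as drawn is `c1(/C(N)=N\[H])cc(c(s1)SC)-c1nc(-c2cccn[c:7]2[Cl:9])cs1.Fc1cc[c:6](cc1)[O-:2]>>[H]/N=C(\c1sc(c(c1)-c1nc(-c2cccn[c:7]2[O:2][c:6]2ccc(F)cc2)cs1)SC)N.[Cl-:9]`. In the substrate C7 bears Cl9 and is bonded to the ring nitrogen. C7-O2 forms and C7-Cl9 breaks. The step is an attack by an anion on a halogen-bearing aromatic carbon.

The forecaster reasoned that the ring nitrogen would take up the negative charge during attack. It judged this a single activation, with no nitro-type group to help. The forecaster thought the 4-fluorophenoxide a delocalised and fairly weak nucleophile. It expected the fluorine to lower the basicity slightly further. The forecaster reasoned that the gas phase would favour attack by the anion. It expected contacts of the anion with ring hydrogens or amidine hydrogens to be partly lost at the saddle point. The forecaster judged that concentrating the charge into the ring would cost free energy, and it guessed a figure for that barrier. The forecaster reasoned that oxygen would bond tightly in an addition-like structure, so C7-O2 should have progressed at the transition state. It expected C7-Cl9 to be clearly stretched there.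

The neural network potential OrbMol v2 provided structures and energies. Throughout, counting starts at the complex of the two partners, with gas-phase free energy (298 K, 1 atm, low modes treated after Grimme).

The step carries a -20.8 kcal/mol reaction energy, from start to end of the path, where the products lie together as one complex. How high is the climb? The calculation shows a barrier of 20.7 kcal/mol. The blind guess of 19.0 kcal/mol for the barrier lay 1.7 kcal/mol too low. One arrangement and conformer of the partners was followed, and a lower one may exist.

Now the geometry and the bonding. GFN2-xTB provided the Wiberg bond orders and the charges. For the oxygen side, the optimised structures have C7-O2 at 1.35 Å at the product end of the path and a C7-O2 distance of 1.82 Å at the saddle point. The guess of 1.82 Å for C7-O2 came out right to the printed digit. The saddle point carries a C7-O2 bond order of 0.45 and a C6-O2 bond order of 1.19. As for the two partners, the substrate has taken up electron density at the saddle point, and the 4-fluorophenoxide has given up electron density at the saddle point.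

The chlorine side remains. The saddle point has a C7-Cl9 bond order of 0.86 at the transition state. The computed structures have C7-Cl9 measuring 1.75 Å at the path's reactant end and a C7-Cl9 distance of 1.82 Å in the transition state. The forecast of 2.12 Å for C7-Cl9 lay 0.30 Å too long. The potential approximates ωB97M-V in def2-TZVPD. One shift fitted to DFT on steps of this kind lowered the energy of the saddle point by three tenths of a kcal/mol.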